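Notes to self on the ring closure of `C=C([CH:3]=[C:8]=[CH2:6])[NH:1]C` to `C=C1[CH-:3][C:8](=[CH2:6])[NH+:1]1C`.

Bond bookkeeping comes at the top. One bond is made: N1-C8 forms. As drawn, no bond is broken. The whole reaction is `C=C([CH:3]=[C:8]=[CH2:6])[NH:1]C>>C=C1[CH-:3][C:8](=[CH2:6])[NH+:1]1C`.

What the drawings say. In the reactant N1 is an amine nitrogen carrying a methyl group and one hydrogen, and it is attached to a carbon that also bears a terminal methylene group. That same carbon is bonded to C3. C3 is doubly bonded to C8, and C8 is doubly bonded to the terminal methylene C6, so C8 is the middle carbon of the allene unit. In the product N1 is joined to C8, so a ring closes. The ring has four atoms: N1, the carbon bearing the methylene group, C3 and C8. N1 keeps its methyl group and its hydrogen, has four bonds and is drawn with a positive charge. C3 is drawn with a negative charge and only single bonds inside the ring. Two methylene groups hang outside the ring, one of them being C6 on C8. The reacting atoms at the transition state also form a ring of four atoms.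

Questions to carry along the path. How high is the barrier? Where on the path does the transition state lie? Do the bond changes come in one go or in separate phases? How long is the new bond on either side of the top?

Conventions, so I do not trip over them when rereading: by bond order is meant the Wiberg bond order in the IAO basis, by charge the IAO charge. Also, energies are given in electronic energy at B3LYP-D3(BJ)/def2-SVP in the gas phase, unless something else is named, and a barrier is counted from the minimum at the reactant end of the path.

On the phases, the calculation finds that along the path the bonds change in one stage.

Now walk the path from the reactant end, watching the distance between the nitrogen and the middle allene carbon. On the reactant side of the top the calculation gives this picture of the molecule: 52% into the stretch of the path in which the bonds change, the electronic energy at B3LYP-D3(BJ)/def2-SVP in the gas phase stands at 41.1 kcal/mol above the minimum at the reactant end of the path; N1-C8 is 1.95 Å long (bond order 0.37). The marker for the new bond is that N1-C8 is half changed at 57% of the stretch of the path in which the bonds change.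

Where is the top? According to the calculation, the transition state comes at 65% of that stretch. In addition, judged by how far the bond changes have come, the transition state is late.

How high is it? The calculation gives a barrier of 42.6 kcal/mol in electronic energy above the minimum at the reactant end of the path at B3LYP-D3(BJ)/def2-SVP in the gas phase. A single-point energy on the same geometry gives a barrier of 43.9 kcal/mol in electronic energy above the minimum at the reactant end of the path at ωB97M-V/def2-TZVP//B3LYP-D3(BJ)/def2-SVP in the gas phase.

What remains is the product side of the top, again with an eye on the nitrogen and the ring carbon it is closing onto. There the calculation shows that 75% into the stretch of the path in which the bonds change, the electronic energy at B3LYP-D3(BJ)/def2-SVP in the gas phase stands at 41.8 kcal/mol above the minimum at the reactant end of the path; N1-C8 is 1.77 Å long (bond order 0.65).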